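How high is the barrier of the step `Fc1c(F)c(F)c([N:9]=[N+:7]=[N-:8])c(F)c1F.O=C1C[C:6](=[CH2:1])C(=O)O1>>O=C1C[C@@:6]2(C(=O)O1)[N:9](c1c(F)c(F)c(F)c(F)c1F)[N:7]=[N:8][CH2:1]2`, and on what does that number depend?

N9 carries the pentafluorophenyl ring, N7 is the middle atom of the azide and N8 is its free end. C1 is the unsubstituted methylene end of the exocyclic double bond. C6 is the other end of that double bond, and it belongs to a cyclic anhydride of five ring atoms, where it is bonded to a carbonyl carbon and to the ring methylene. N9-C6 and N8-C1 form, and C6-C1 and N9-N7 each drop to a single bond. As drawn, from left to right, this step is a 1,3-dipolar cycloaddition of an azide to an alkene.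

The forecaster reasoned that the pentafluorophenyl group would drain electron density from N9. It reasoned that this should weaken the azide as a donor toward an electron-poor alkene. It expected the exocyclic methylene to remain a good acceptor. The forecaster reasoned that the balance of these effects would set the barrier.

In what follows, the level is ωB97M-V/def2-TZVP//B3LYP-D3(BJ)/def2-SVP in the gas phase, the energies are given in electronic energy and a barrier is counted from the separated molecules, unless something else is named. The calculation gives a barrier of 14.4 kcal/mol in electronic energy above the separated molecules at ωB97M-V/def2-TZVP//B3LYP-D3(BJ)/def2-SVP in the gas phase. As for the height of the saddle point, the blind forecast of 18.0 kcal/mol for the barrier in electronic energy above the separated molecules at ωB97M-V/def2-TZVP//B3LYP-D3(BJ)/def2-SVP in the gas phase lies 3.6 kcal/mol over the calculated value.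

The kinds of energy can now be taken in turn. Zero-point energy comes first and brings a barrier of 15.7 kcal/mol in electronic energy with zero-point energy above the separated molecules at ωB97M-V/def2-TZVP//B3LYP-D3(BJ)/def2-SVP in the gas phase. The enthalpy of activation is the heat content of the transition state minus that of the starting point, with zero-point and thermal energy included. For this step the climb in that kind of energy comes out as a barrier of 15.1 kcal/mol in enthalpy above the separated molecules at ωB97M-V/def2-TZVP//B3LYP-D3(BJ)/def2-SVP in the gas phase. Free energy comes next, with a barrier of 29.6 kcal/mol in free energy (harmonic, 1 atm) above the separated molecules at ωB97M-V/def2-TZVP//B3LYP-D3(BJ)/def2-SVP in the gas phase. The treatment of the low modes brings a barrier of 30.7 kcal/mol in free energy (low modes after Grimme, 1 atm) above the separated molecules at ωB97M-V/def2-TZVP//B3LYP-D3(BJ)/def2-SVP in the gas phase. The change of standard state brings a barrier of 27.7 kcal/mol in free energy (harmonic, 1 M) above the separated molecules at ωB97M-V/def2-TZVP//B3LYP-D3(BJ)/def2-SVP in the gas phase. Its counterpart with the low-mode treatment is a barrier of 28.8 kcal/mol in free energy (low modes after Grimme, 1 M) above the separated molecules at ωB97M-V/def2-TZVP//B3LYP-D3(BJ)/def2-SVP in the gas phase.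

The count can also start from the complex of the two partners, the minimum at the reactant end of the path. From that zero the calculation has a barrier of 22.5 kcal/mol in electronic energy above the complex of the two partners at ωB97M-V/def2-TZVP//B3LYP-D3(BJ)/def2-SVP in the gas phase. The same saddle point also stands at a barrier of 26.7 kcal/mol in free energy (harmonic, 1 M) above the complex of the two partners at ωB97M-V/def2-TZVP//B3LYP-D3(BJ)/def2-SVP in the gas phase. The distance between the two zeros is a question of its own. Counted from the complex of the two partners the barrier in electronic energy at B3LYP-D3(BJ)/def2-SVP in the gas phase is 10.9 kcal/mol higher than counted from the separated molecules. The depth of the complex is no sharp number here: in a double-zeta basis close partners borrow each other's basis functions, and that lowers both the complex and the transition state by a few kcal/mol against the separated molecules.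

The forecaster reasoned that turning one pi bond of the alkene and one of the azide into two sigma bonds should release energy. It expected the new quaternary centre at C6 to temper that release. It expected the cycloadduct to lie below the reactants.

The step ends with a reaction energy of -26.0 kcal/mol in electronic energy between the separate, relaxed molecules of the two sides at ωB97M-V/def2-TZVP//B3LYP-D3(BJ)/def2-SVP in the gas phase. The blind forecast of -27.0 kcal/mol for the reaction energy in electronic energy between the separate, relaxed molecules of the two sides at ωB97M-V/def2-TZVP//B3LYP-D3(BJ)/def2-SVP in the gas phase lies 1.0 kcal/mol under the calculated value and counts as a hit. The path has a reaction energy of -17.9 kcal/mol in electronic energy between the minima at the two ends of the path at ωB97M-V/def2-TZVP//B3LYP-D3(BJ)/def2-SVP in the gas phase. The path also has a reaction energy of -11.9 kcal/mol in electronic energy between the minima at the two ends of the path at B3LYP-D3(BJ)/def2-SVP in the gas phase.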